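In `CC(C)[C:4](=[CH2:5])[CH2:7][B-:1](F)(F)[N+:9](C)=[CH2:6]>>CC(C)[C:4]([CH2:5][CH2:6][N:9](C)[B:1](F)F)=[CH2:7]` the bond to be made is C5-C6 and the bond to be broken is C7-B1. As drawn, from left to right, this step is a transfer of the allyl group from boron to the imine carbon within the adduct of an allylborane with an imine, over a ring of six, giving an aminoborane. The reactant `[CH2:5]=[C:4]([CH2:7][B-:1](F)(F)[N+:9](=[CH2:6])C)C(C)C` carries two formal charges. B1 bears two fluorines and the formal negative charge, and it is bonded to C7 and to N9. N9 bears a methyl group, the formal positive charge and a double bond to the methylene carbon C6. C7 is a methylene carbon joined to C4, and C4 bears an isopropyl group and a double bond to the terminal methylene carbon C5. C4-C7 rises to a double bond, C5-C4 drops to a single bond, and N9-C6 drops to a single bond. In the product `[CH2:7]=[C:4]([CH2:5][CH2:6][N:9](C)[B:1](F)F)C(C)C` the formal charges on B1 and N9 are gone, C5 and C6 form a two-carbon link between C4 and N9, C7 is a terminal methylene end on C4, and B1 is bonded to N9 and its two fluorines only. The geometries come from B3LYP-D3(BJ)/def2-SVP; the barriers, electronic energies in the gas phase, count from the reactant at its lowest located minimum. The transition state computed for this step is a boat. From B3LYP-D3(BJ)/def2-SVP to ωB97M-V/def2-TZVP this step's barrier goes from 10.8 kcal/mol to 14.7 kcal/mol: by +3.9 kcal/mol. The moves of 192 steps computed alike in its class have the median +3.8 kcal/mol; eight of ten moves range from +2.8 kcal/mol to +4.7 kcal/mol: this step lies inside that span. The ωB97M-V/def2-TZVP barrier of a next step computed alike is estimated from its B3LYP-D3(BJ)/def2-SVP barrier by adding the class's median, and 1.0 kcal/mol is the allowance: for eight of ten or more of the counted steps the allowance was enough. Taken as it is, this step's barrier at B3LYP-D3(BJ)/def2-SVP misses the one at ωB97M-V/def2-TZVP by 3.9 kcal/mol; after the median is added the sum, 14.6 kcal/mol, stands 0.1 kcal/mol away, within the allowance. This step belongs to the 192 steps counted.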